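How far along its path does the saddle point of this step lie, and does the step go with others of its class?

Start with what the drawn reaction carries at its reacting atoms: `COCc1ccccc1-[n:9]1[n:6][n:7][c:5](C)[n:2]1>>COCc1ccccc1[N-:9][N+:2]#[C:5]C.[N:6]#[N:7]`. The reactant, `COCc1ccccc1-[n:9]1[n:6][n:7][c:5](C)[n:2]1`, is built on a five-membered ring of four nitrogens and one carbon. Going round that ring, the atoms run N9, N6, N7, C5, N2 and back to N9. N9 bears a benzene ring, and the ring carbon next to the one joined to N9 bears a methoxymethyl group. C5 bears a methyl group. N6, N7 and N2 bear no group at all. The two substituted atoms of the ring, N9 and C5, are separated on one side by N2 alone and on the other by the pair N6 and N7. As drawn, from left to right, this step is a loss of dinitrogen from a 2,5-disubstituted tetrazole to a nitrile imine.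

Now read the change off the labels. Two bonds break, C5-N7 and N9-N6. These are the two ring bonds that tie the pair N6 and N7 to the rest of the ring. No bond forms between atoms that were apart in the reactant: every atom pair joined in the products is already joined in the ring. With both bonds broken, the pair N6 and N7 stands alone as `[N:6]#[N:7]`, and N6-N7 is drawn as a triple bond. What remains of the ring is the open chain N9, N2, C5, which is the nitrile imine `C[C:5]#[N+:2][N-:9]c1ccccc1COC`. In it N9 still bears the benzene ring with its methoxymethyl group, C5 still bears the methyl group, and N2, with no group of its own, stands between them. The drawing gives N9 a formal negative charge and N2 a formal positive charge, and C5-N2 is drawn as a triple bond. The reactant is drawn with no formal charges, and the two charges of the nitrile imine cancel.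

Energies are electronic, at B3LYP-D3(BJ)/def2-SVP in the gas phase, counted from the minimum at the reactant end of the path; how far a bond has come means the share made of its change in Wiberg bond order between the path's two ends. The step has a barrier of 37.1 kcal/mol and a reaction energy of +16.2 kcal/mol. At the saddle point C5-N7 measures 1.76 Å (bond order 0.55) and N9-N6 measures 2.21 Å (bond order 0.30). The 74 steps of its class, computed alike, have a median of 68% for how far the two breaking bonds have come at the saddle point, and eight of ten lie between 67% and 71%; here it is 67% on the mean: this step lies at the lower edge of that span, within a point of its end. Cut in two at their median reaction energy, +20.4 kcal/mol, these steps stand so: the less uphill half has its saddle points at a median of 68%, the other half at 69%: within a point of each other: in this class the two halves do not part; this step is of the less uphill half. Its class beside two others computed alike, in the order of their median reaction energies; each gives that median and the median of how far the bonds have come at the saddle points: 166 steps of the kind an intramolecular Diels-Alder reaction: -36.3 kcal/mol, 35%; 195 steps of the kind a rearrangement of an isocyanide to a nitrile: -19.3 kcal/mol, 61%; this step's own class, 74 steps: +20.4 kcal/mol, 68%. A next step of this step's class has 3 points to allow for around the class's median: eight of ten or more of its steps keep within that.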